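The atoms, the rings and their substituents stay the same on both sides of this step: `Clc1[n:2]([c:6]([cH:4]n1)-[c:5]1[c:3](ccc([c:7]1[F:9])Cl)[F:8])-[c:11]1ccc(Cl)c[cH:1]1`. The moving part is C5-C6, the bond joining the benzene ring to the five-membered ring, with C6 sitting between N2 and C4 and C5 sitting between C3 and C7. No bond forms or breaks: this is the passage of two joined aromatic rings through a common plane. Around C5-C6, C3 bears a fluorine, C7 bears a fluorine, N2 bears an aryl ring and C4 bears a hydrogen. A chlorine also sits on the benzene ring next to C7, another sits on the five-membered ring between N2 and the other nitrogen, and a third sits on the ring attached through C11, opposite that attachment. Behind both energies and geometries stands OrbMol v2, which is a neural network potential.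

The forecaster looked at the flat form edge by edge. On one edge F8 leaned toward the small, polarised H4, a mild contact that might even attract a little, while on the other F9 was pushed against N2 and its chlorophenyl ring, above all the ipso carbon C11, and that edge set the cost. The chlorine beside C7 buttressed F9 and kept it from bending away, adding a little to the crowding. Against this the forecaster counted the splayed exterior angles of the five-membered ring, the small size of fluorine, a chlorophenyl ring sitting almost perpendicular to the central ring with its thin edge and face presented, and central-ring bonds free to bend outward, with regained conjugation as a small extra discount. The verdict was a moderate barrier, above a simple difluorinated biaryl and well below a locked atropisomer. For the start, the neighbouring chlorophenyl and the fluorine pressure argued for a strong twist, and the two rings stacked side by side on adjacent atoms pushed the angle wider, while conjugation and small fluorine held it short of perpendicular.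

The potential was trained to match ωB97M-V with def2-TZVPD. On to the path itself. At the saddle point C3 faces C4 and C7 faces N2. At the transition state the torsion angle C3-C5-C6-N2 comes to 180°. At the transition state the angle between the two ring planes comes to 0°; it is about 55° at the start and about 55° at the end. The guess for the twist at the start, 62°, lay about 7° too wide. At the transition state C5-C6 reads 1.48 Å; it is 1.47 Å at the start and 1.47 Å at the end. Next come the contacts, one edge at a time. On the edge where C3 faces C4, the closest contact at the transition state is F8···H4 at 2.08 Å. At the transition state, where C7 meets N2, F9···C11 is down to 2.54 Å. A turn about N2-C11 comes with the motion. What does all this cost? Gas-phase electronic energy is meant, measured from the starting minimum, if nothing else is said. The passage takes a climb of 9.3 kcal/mol in electronic energy to the saddle point and a free energy barrier of 10.1 kcal/mol at 298 K (Grimme's treatment of low modes). A single initial conformer lies behind the barrier. On the barrier in electronic energy the forecaster gave 11.0 kcal/mol, which is 1.7 kcal/mol too high. Then comes the balance of the step. The end minus the start is 0.0 kcal/mol in electronic energy, too little to call one the lower. The free energy of the step at 298 K comes to 0.0 kcal/mol. Last item for the notes. The passage with C3 facing N2 was not computed.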